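`[CH:7]#[CH:8].O=C1N[NH:1][C:3]1=O`

Look with me at the ring of atoms in which the bonds change: at the saddle point the reacting atoms N1, C3, C7 and C8 form a ring of four. Where do these atoms come from? C7 and C8 are the two carbons of the alkyne `[CH:7]#[CH:8]`. N1 and C3 are neighbours in the second molecule, `O=C1N[NH:1][C:3]1=O`, a ring of four atoms as drawn, made of two nitrogen atoms and two carbonyl carbons.

Now read the product, `O=c1[nH][nH:1][cH:8][cH:7][c:3]1=O`, and tell me what has happened. C3-C7 forms. N1-C8 forms. N1-C3 breaks. The two alkyne carbons have been set between N1 and C3, so the small ring has opened and taken them in, and you can count six ring atoms in the drawn product. The whole step is `[CH:7]#[CH:8].O=C1N[NH:1][C:3]1=O>>O=c1[nH][nH:1][cH:8][cH:7][c:3]1=O`.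

That is what the structures tell you. For the height of the climb you need a calculation, and a calculation always stands at some level. Here the saddle point and the minima on both sides were optimised at B3LYP-D3(BJ)/def2-SVP, and every other level is a single point on those structures. Keep one convention in mind: what follows is electronic energy at B3LYP-D3(BJ)/def2-SVP in the gas phase wherever nothing else is named, with each barrier counted from the separated molecules.

Here are the questions for you. How high is the barrier at the level of the optimisation? What do the three other levels make of the same climb? By how much does each of them move the number?

Start with the barriers, going through the levels by name. In the calculation, with the saddle point and the minima on both sides kept as optimised at B3LYP-D3(BJ)/def2-SVP, the barrier in electronic energy above the separated molecules in the gas phase comes to 32.0 kcal/mol at B3LYP-D3(BJ)/def2-SVP, 36.9 kcal/mol at B3LYP/def2-SVP, 39.6 kcal/mol at M06-2X/def2-TZVP and 39.0 kcal/mol at ωB97M-V/def2-TZVP.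

Next come the shifts, each counted against the level of the optimisation, in the same order of levels. You begin with the closest relative by name: going from B3LYP-D3(BJ)/def2-SVP to B3LYP/def2-SVP//B3LYP-D3(BJ)/def2-SVP, in electronic energy in the gas phase, raises the barrier, counted from the separated molecules, by 4.9 kcal/mol. What happens on the next change of level? There, going from B3LYP-D3(BJ)/def2-SVP to M06-2X/def2-TZVP//B3LYP-D3(BJ)/def2-SVP, in electronic energy in the gas phase, raises the barrier, counted from the separated molecules, by 7.6 kcal/mol. One level is left for you, and going from B3LYP-D3(BJ)/def2-SVP to ωB97M-V/def2-TZVP//B3LYP-D3(BJ)/def2-SVP, in electronic energy in the gas phase, raises the barrier, counted from the separated molecules, by 7.0 kcal/mol.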